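The bonds that change in `CC1(C)[C@@H](C#N)[C@@H:6]2[C:7](=O)[O:2][C@H:5]1[CH:4]=[CH:9]2>>O=[C:7]=[O:2].CC1(C)[C@@H](C#N)[CH:6]=[CH:9][CH:4]=[CH:5]1` are C6-C7 and C5-O2, which break, and C6-C9, C4-C5, O2-C7 and C9-C4, which change their order. No bond forms between atoms that are unbonded in the reactant. The reactant `CC1(C)[C@@H:5]2[CH:4]=[CH:9][C@@H:6]([C:7](=O)[O:2]2)[C@@H]1C#N` is a bicycle with two bridgehead carbons, C5 and C6, joined by three bridges. One bridge is the ester group, running from C6 through the carbonyl carbon C7 and the ring oxygen O2 to C5. Another is the double bond between C4 and C9, with C4 attached to C5 and C9 attached to C6. The remaining bridge is saturated and consists of two unlabelled carbons: the one bearing the cyano group is attached to C6, and the one bearing two methyl groups is attached to C5.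

Removing the ester bridge means cutting it at both of its ends. C6-C7 breaks on one side and C5-O2 breaks on the other, so C7 and O2 leave as one fragment. C7 carries a carbonyl oxygen as drawn, and O2-C7 rises to a double bond, so the fragment is carbon dioxide, `O=C=O`. At the bridgeheads, C6-C9 rises to a double bond and C4-C5 rises to a double bond. C9-C4 drops to a single bond. What remains is a six-membered ring of C5, C4, C9, C6 and the two unlabelled carbons, the cyclohexadiene `CC1(C)C=CC=C[C@@H]1C#N`, with the cyano and methyl groups on its saturated carbons.

Each number in a solvent rests on single points at the gas-phase geometries, in electronic energy at B3LYP-D3(BJ)/def2-SVP, and is set against the gas phase; the barrier is counted from the minimum at the reactant end of the path; up to 0.5 kcal/mol counts as about the same. In the calculation, the extrusion of carbon dioxide from the bicycle has a barrier of 33.6 kcal/mol in the gas phase. Acetonitrile lowers the barrier by 1.9 kcal/mol in the conductor-like model and lowers it by 1.6 kcal/mol in SMD. Toluene lowers the barrier by 1.0 kcal/mol in the conductor-like model and lowers it by 0.7 kcal/mol in SMD. Of the two solvents in the conductor-like model, acetonitrile gives the lower barrier, by 0.9 kcal/mol. By charge is meant the IAO charge. As drawn, the labelled atoms are the ring carbons C4, C5, C6 and C9, the carbonyl carbon C7 and the ring oxygen O2; at them C6-C7 and C5-O2 break, C6-C9, C4-C5 and O2-C7 rise to double bonds, and C9-C4 drops to a single bond. Signs aside, the labelled atoms bear about as much charge at the transition state as at the reactant end of the path. Take 100 steps computed alike whose labelled atoms bear about as much charge, signs aside, at the transition state: acetonitrile in the conductor-like model lowers the barrier in 51 of them, leaves it about the same in 33 and raises it in 16; this step is among the 51 with the lower barrier; in SMD acetonitrile lowers this step's barrier.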